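In `[CH:7]#[N+:8][NH-:6].C[Si](C)(C)C[C:5]#[CH:3]>>C[Si](C)(C)C[c:5]1[cH:7][n:8][nH:6][cH:3]1`, hydrogen is the one substituent on C7 and on N6, the two ends of the nitrile imine `[CH:7]#[N+:8][NH-:6]`. In the alkyne `[CH:3]#[C:5]C[Si](C)(C)C`, C3 is the terminal carbon and bears hydrogen, while C5 bears a methylene group that carries a trimethylsilyl group. The step drawn here, read from left to right, is a 1,3-dipolar cycloaddition of a nitrile imine to an alkyne. In the nitrile imine, C7 is joined to N8 by a triple bond and N8 is joined to N6 by a single bond; N8 carries the formal positive charge and N6 the formal negative charge. C5-C3 is the triple bond of the alkyne. Two new bonds form: C7-C5 joins the carbon end of the nitrile imine to the substituted alkyne carbon, and N6-C3 joins its nitrogen end to the terminal alkyne carbon. These two bonds close the five-membered ring of the product `C[Si](C)(C)C[c:5]1[cH:7][n:8][nH:6][cH:3]1`, which carries no formal charges. C7-N8 and C5-C3, triple in the reactants, are ring bonds there, and C5 bears the trimethylsilylmethyl side chain as the ring's one substituent. The geometries come from B3LYP-D3(BJ)/def2-SVP; the barriers, electronic energies in the gas phase, count from the separated molecules. This step's barrier reads 12.5 kcal/mol at M06-2X/def2-TZVP and 11.0 kcal/mol at ωB97M-V/def2-TZVP, a move by -1.5 kcal/mol. That move has a median of -1.5 kcal/mol in its class (112 steps computed alike) and runs from -2.1 kcal/mol to -1.1 kcal/mol in eight of ten: this step lies inside that span. For a next step computed alike expect the barrier at ωB97M-V/def2-TZVP within 0.6 kcal/mol of its barrier at M06-2X/def2-TZVP plus the class's median: of the steps counted, eight of ten or more bear that out. This step itself: 12.5 kcal/mol at M06-2X/def2-TZVP against 11.0 kcal/mol at ωB97M-V/def2-TZVP, 1.5 kcal/mol apart; with the median added 11.0 kcal/mol, 0.0 kcal/mol apart: within the allowance. This step is one of the 112 steps counted.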